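Question: for the step `C[N:2](C)[NH:5][C@@H:9](C)[C:7](=O)O>>[H]/[N:5]=[CH:9]\C.C[N:2](C)[C:7](=O)O`, what did a forecast made from the structures alone say about the barrier, the two bonds to C7 and the look of the transition state, and what does the calculation give for each?

The forecaster could see the drawn reactant `C[N:2](C)[NH:5][C@@H:9](C)[C:7](=O)O`, the two products `[H]/[N:5]=[CH:9]\C` and `C[N:2](C)[C:7](=O)O`, and the list of bonds that change. It saw no energy, no length and no bond order. As drawn, N2-C7 forms, while C9-C7 breaks and N2-N5 breaks, and C9-N5 rises to a double bond. The reacting atoms C7, C9, N5 and N2 form a ring of four atoms at the transition state.

On the barrier, the forecaster reasoned that breaking two sigma bonds and making one inside so small a ring should be costly. It thought the cost would be softened by a weak nitrogen-nitrogen bond. It also expected the lone pair on N2 to attack the carboxyl carbon, and it expected the growing carbon-nitrogen double bond to supply driving force. Against this, the forecaster argued that a cyclic shift of four electrons would be expensive. On the geometry, the forecaster pictured C7 sitting between C9 and N2. It expected the old bond to C9 to be stretched and the new bond to N2 to be still long. The forecaster judged that both bonds to C7 would be partial to a like degree and that the energy released would be moderate, so it expected a central transition state.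

The energies are electronic energies at B3LYP-D3/TZVP in the gas phase, each side as the set optimised it, each molecule on its own: the energies and the saddle point come from the RGD1 data set, which assigned the saddle point to this reaction with a trained classifier and reports no path followed from it at a DFT level. Ours are the bond orders (Wiberg, IAO basis) and the IAO charges, at B3LYP-D3(BJ)/def2-SVP on the set's geometries.

The geometry comes first, beginning with the new bond. The optimised saddle point has an N2-C7 distance of 1.59 Å at the transition state. The forecast of 2.00 Å for N2-C7 is 0.41 Å longer than the calculated value. The bond from the carboxyl carbon to its old partner shows a C9-C7 distance of 1.89 Å. On this second length: the forecast of 2.10 Å for C9-C7 is 0.21 Å longer than the calculated value. The third bond of the ring has an N2-N5 distance of 1.98 Å.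

The bond orders say how far each bond has come. Between the two bonds to C7: N2-C7 has made 66% of its change in bond order, and C9-C7 has made 48% of its change in bond order. For the nitrogen-nitrogen bond, N2-N5 has made 53% of its change in bond order. Over the set, the three forming and breaking bonds have made 56% of their change in bond order on average. As to where the saddle point lies between the two sides, the blind forecast that the transition state would be central holds: this is a central transition state.

The energies remain. The calculation finds a reaction energy of -16.4 kcal/mol. The way back meets a 77.6 kcal/mol reverse barrier above the separate products. In the forward direction there is a 61.2 kcal/mol barrier above the reactant. The blind forecast of 72.0 kcal/mol for the barrier lies 10.8 kcal/mol over the calculated value.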